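What can be read off the drawn structures, with nothing computed yet? Start with `CC(C)(C)[N+:3](=[CH2:8])[O-:4]`. N3 carries the tert-butyl group and a formal positive charge, O4 carries a formal negative charge, and C8 is a methylene end with only hydrogen on it. N3 stands between O4 and C8, the two atoms that will react. The other molecule, `CO[C:7]#[CH:5]`, has a triple bond between C7 and C5. C7 bears the methoxy group and C5 bears a hydrogen.

Which bonds have to form? C8 must bond to one alkyne carbon and O4 to the other, and there are two ways to do that. In the substituted carbon at oxygen path, C8-C5 and O4-C7 form: `CC(C)(C)[N+:3](=[CH2:8])[O-:4].CO[C:7]#[CH:5]>>CO[C:7]1=[CH:5][CH2:8][N:3](C(C)(C)C)[O:4]1`. The product is `CO[C:7]1=[CH:5][CH2:8][N:3](C(C)(C)C)[O:4]1`, with the ring oxygen and the methoxy group on the same carbon. In the substituted carbon at carbon path, C8-C7 and O4-C5 form: `CC(C)(C)[N+:3](=[CH2:8])[O-:4].CO[C:7]#[CH:5]>>CO[C:7]1=[CH:5][O:4][N:3](C(C)(C)C)[CH2:8]1`. The product here is `CO[C:7]1=[CH:5][O:4][N:3](C(C)(C)C)[CH2:8]1`. Each product is a ring of five atoms, and in each C8-N3 drops to a single bond and C5-C7 drops to a double bond.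

What could be said from these structures alone? The forecaster reasoned that the methoxy group would push electron density onto the far carbon C5. The forecaster expected that the filled alkyne orbital would be concentrated on C5 and that the empty nitrone orbital would be concentrated on C8. It reasoned that matching the two would pair C8 with C5 and leave O4 for C7. The forecaster argued that charges would point the same way, with C7 as the positive end of the triple bond and O4 as the nucleophilic end of the dipole. The forecaster judged that the tert-butyl group on nitrogen would not oppose this pairing. The forecaster expected that the substituted carbon at oxygen path would have the lower barrier, and it guessed a size for the gap to the other path.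

The level is ωB97M-V/def2-TZVP//B3LYP-D3(BJ)/def2-SVP in the gas phase and the energies are given in electronic energy, unless something else is named; a barrier is counted from the separated molecules. Now the order of the two barriers: the blind forecast that the substituted carbon at oxygen path would have the lower barrier holds: the barrier in electronic energy above the separated molecules at ωB97M-V/def2-TZVP//B3LYP-D3(BJ)/def2-SVP in the gas phase on the substituted carbon at carbon path, 13.7 kcal/mol, is higher than that on the substituted carbon at oxygen path, 10.9 kcal/mol. The blind forecast of 4.0 kcal/mol for the gap by which the substituted carbon at oxygen path would lie below the other, both barriers taken in electronic energy above the separated molecules at ωB97M-V/def2-TZVP//B3LYP-D3(BJ)/def2-SVP in the gas phase, came out 1.2 kcal/mol too large, which counts as a hit.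

Two barriers leave open what the molecules look like at the top. What has to be known there is how far apart the reacting atoms still stand and how much of each new bond exists. By bond order is meant the Wiberg bond order in the IAO basis, at B3LYP-D3(BJ)/def2-SVP. The optimised structure has 2.17 Å for C8-C5 and 2.24 Å for O4-C7 at the transition state of the substituted carbon at oxygen path. C8-C5 has made 34% of its change in bond order, and O4-C7 has made 24% of its change in bond order.

And the other orientation, atom by atom? The calculation has 2.10 Å for C8-C7 and 2.26 Å for O4-C5 at the transition state of the substituted carbon at carbon path. C8-C7 has made 36% of its change in bond order, and O4-C5 has made 26% of its change in bond order.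

Where do these figures place the two saddle points along the way from reactants to products? The transition state is early in both paths.

How wide is the gap between the two paths, stated on its own? The barrier in electronic energy above the separated molecules at ωB97M-V/def2-TZVP//B3LYP-D3(BJ)/def2-SVP in the gas phase of the substituted carbon at oxygen path lies 2.8 kcal/mol below that of the substituted carbon at carbon path, and the substituted carbon at oxygen path is favoured over the substituted carbon at carbon path, of the paths computed.

A sceptic will ask for a second reading of the same two barriers. The barrier in electronic energy above the separated molecules at B3LYP-D3(BJ)/def2-SVP in the gas phase on the substituted carbon at oxygen path, 5.7 kcal/mol, is lower than that on the substituted carbon at carbon path, 8.7 kcal/mol.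

One question is left, and it concerns the far side of each path, the two finished rings. The reaction energy in electronic energy between the separate, relaxed molecules of the two sides at ωB97M-V/def2-TZVP//B3LYP-D3(BJ)/def2-SVP in the gas phase on the substituted carbon at oxygen path, -59.2 kcal/mol, is lower than that on the substituted carbon at carbon path, -53.5 kcal/mol.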